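`[H]/N=N/[C:5]1=[N:3][NH:1][C:8](=O)[CH2:2]1`

Two bonds carry this step: C2-H2 breaks and C5-H2 forms. In the starting ring `[H]/N=N/[C:5]1=[N:3][NH:1][C:8](=O)[CH2:2]1`, H2 sits on C2, the ring methylene carbon between the carbonyl carbon C8 and C5. C5 bears the diazenyl group and is drawn with a double bond to N3. The hydrogen moves to the neighbouring ring carbon, and the product is `[H]/N=N/[C@@H:5]1[N:3]=[NH+:1][C:8]([O-])=[CH:2]1`. As drawn, C5-N3 drops to a single bond, N1-N3 rises to a double bond, the bond from C8 to its oxygen drops to a single bond, and C2-C8 rises to a double bond. The product drawing also puts a positive formal charge on N1 and a negative one on the oxygen attached to C8, where the starting material is drawn with no formal charges. The five-membered ring stays intact throughout, and so does the diazenyl side chain.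

For a chemist who wants to use a computed barrier for such a hydrogen shift, the practical matter is what the number depends on. The saddle point and the minima on both sides were optimised at B3LYP-D3(BJ)/def2-SVP; every other level is a single-point energy on those structures. How high is the barrier, and by how much does it differ once the energy is taken at another level? One convention before any energy: unless something else is named, an energy here is an electronic energy at B3LYP-D3(BJ)/def2-SVP in the gas phase, and a barrier is counted from the minimum at the reactant end of the path.

The shifts come next, taken level by level. With the dispersion correction left out, going from B3LYP-D3(BJ)/def2-SVP to B3LYP/def2-SVP//B3LYP-D3(BJ)/def2-SVP, in electronic energy in the gas phase, moves the barrier, counted from the minimum at the reactant end of the path, by 0.2 kcal/mol, which counts as about the same. For the next level, the calculation finds that going from B3LYP-D3(BJ)/def2-SVP to M06-2X/def2-TZVP//B3LYP-D3(BJ)/def2-SVP, in electronic energy in the gas phase, raises the barrier, counted from the minimum at the reactant end of the path, by 1.9 kcal/mol. For the remaining one, going from B3LYP-D3(BJ)/def2-SVP to ωB97M-V/def2-TZVP//B3LYP-D3(BJ)/def2-SVP, in electronic energy in the gas phase, raises the barrier, counted from the minimum at the reactant end of the path, by 1.8 kcal/mol.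

Now the barriers themselves, in the same order of levels. For this transfer of H2, with the saddle point and the minima on both sides kept as optimised at B3LYP-D3(BJ)/def2-SVP, the barrier in electronic energy above the minimum at the reactant end of the path in the gas phase comes to 58.7 kcal/mol at B3LYP-D3(BJ)/def2-SVP, 58.9 kcal/mol at B3LYP/def2-SVP, 60.7 kcal/mol at M06-2X/def2-TZVP and 60.5 kcal/mol at ωB97M-V/def2-TZVP.

What about the energy of the charge-separated product against the starting ring? At the geometry's own level the computation gives a reaction energy in electronic energy between the minima at the two ends of the path at B3LYP-D3(BJ)/def2-SVP in the gas phase that comes to 51.9 kcal/mol. The single points give a reaction energy in electronic energy between the minima at the two ends of the path at B3LYP/def2-SVP//B3LYP-D3(BJ)/def2-SVP in the gas phase that comes to 52.0 kcal/mol. Then comes a reaction energy in electronic energy between the minima at the two ends of the path at M06-2X/def2-TZVP//B3LYP-D3(BJ)/def2-SVP in the gas phase that comes to 51.4 kcal/mol. The list closes with a reaction energy in electronic energy between the minima at the two ends of the path at ωB97M-V/def2-TZVP//B3LYP-D3(BJ)/def2-SVP in the gas phase that comes to 51.2 kcal/mol.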